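The forecaster could see the structures, the bonds that change, the level and the medium, and it could see no number from the calculation. The drawing to work from is `[CH2:9]=[N+:7]=[N-:4].C[C:1]#[C:6]c1ccc(Br)cc1>>C[C:1]1=[C:6](c2ccc(Br)cc2)[N:4]=[N:7][CH2:9]1`. As drawn, from left to right, this step is a 1,3-dipolar cycloaddition of a diazo compound to an alkyne. Partner A is `[CH2:9]=[N+:7]=[N-:4]`, which bears N4, N7 and C9, and partner B is `C[C:1]#[C:6]c1ccc(Br)cc1`, which bears C1 and C6.

Read across the arrow, the methylene carbon C9 of partner A ends up on C1, the alkyne carbon with the methyl group, and the end nitrogen N4 ends up on C6, the alkyne carbon with the bromophenyl ring. Two bonds form, C9-C1 and N4-C6, and a ring of five atoms closes. C9-N7 is drawn double on the left and single on the right, and C1-C6 is drawn triple on the left and double on the right.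

The forecaster reasoned that C9 carried the largest coefficient of the high-lying occupied orbital of partner A. It reasoned that the aryl group would pull the empty orbital of the alkyne toward C1. The forecaster concluded that C9-C1 would lead and be the shorter bond at the transition state, while N4-C6 would lag. The forecaster expected both bonds to stand well before their product lengths, and it concluded that the transition state would be early. The forecaster assumed that partner B was a non-activated alkyne, and it expected the barrier to gain a little from counting from a weakly bound complex. The forecaster guessed one figure for the barrier and one for each forming bond.

Now to the saddle point. The optimised structure has a single imaginary frequency of 454i cm-1, and the path has a single stage. The methylene end of partner A reaches partner B with C9-C1 at 2.17 Å at the transition state. The forecast of 2.22 Å for C9-C1 is 0.05 Å longer than the calculated value and counts as a hit. The nitrogen end stands with N4-C6 at 2.48 Å. The forecast of 2.52 Å for N4-C6 is 0.04 Å longer than the calculated value and counts as a hit. The closed ring has C9-C1 at 1.49 Å at the product end of the path and N4-C6 at 1.44 Å.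

Lengths are one measure of progress, and bond orders are another. The charges are IAO charges and the bond orders are of Wiberg's kind, in the IAO basis, at B3LYP-D3(BJ)/def2-SVP. The two new contacts carry a C9-C1 bond order of 0.34 at the transition state and an N4-C6 bond order of 0.20. Among the bonds the partners bring along, the same structure has a C9-N7 bond order of 1.30, a C1-C6 bond order of 2.44 and an N7-N4 bond order of 2.33. Of the stretching of the two forming bonds in the imaginary mode, C9-C1 makes up 75%, and of the stretching of the two forming bonds in the imaginary mode, N4-C6 makes up 25%. C9-C1 stands at 33% of its change in bond order at the transition state, and N4-C6 stands at 18% of its change in bond order. On average the two forming bonds stand at 26% of their change in bond order. The blind forecast that the transition state would be early holds: this is an early transition state.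

Charge passes between the two molecules on the way up: partner A has given up 0.12 e of charge at the transition state, and partner B has taken up 0.12 e of charge at the transition state.

That leaves the energy. Energies are given in electronic energy at ωB97M-V/def2-TZVP//B3LYP-D3(BJ)/def2-SVP in the gas phase and a barrier is counted from the complex of the two partners, unless something else is named. The closing of the ring comes with a reaction energy that comes to -51.4 kcal/mol between the minima at the two ends of the path, in electronic energy at ωB97M-V/def2-TZVP//B3LYP-D3(BJ)/def2-SVP in the gas phase. The surrounding medium gets a look next. The barrier, counted from the complex of the two partners, falls by 1.5 kcal/mol on the way from the gas phase into the SMD (solvation model based on density) continuum model of acetonitrile, at B3LYP-D3(BJ)/def2-SVP, in electronic energy. The barrier, counted from the complex of the two partners, moves by 0.5 kcal/mol on the way from the gas phase into the SMD (solvation model based on density) continuum model of toluene, at B3LYP-D3(BJ)/def2-SVP, in electronic energy: the two values count as about the same.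

Now the climb itself. One set of structures, the saddle point and the minima on both sides as optimised at B3LYP-D3(BJ)/def2-SVP, gives a barrier in electronic energy above the complex of the two partners in the gas phase of 20.6 kcal/mol at B3LYP-D3(BJ)/def2-SVP, 19.1 kcal/mol at B3LYP-D3(BJ)/6-31G(d), 21.9 kcal/mol at M06-2X/6-31G(d), 24.3 kcal/mol at ωB97X-D/def2-TZVP and 22.8 kcal/mol at ωB97M-V/def2-TZVP. The blind forecast of 15.0 kcal/mol for the barrier in electronic energy above the complex of the two partners at ωB97M-V/def2-TZVP//B3LYP-D3(BJ)/def2-SVP in the gas phase lies 7.8 kcal/mol under the calculated value.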